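`C[c:2]1[c:1](N)o[cH:5][cH:7]1`

Both reactants are five-membered rings of four carbons and one oxygen, and both carry an amino group and a methyl group on neighbouring carbons. Both products are a three-membered ring holding that oxygen, fused to a four-membered ring of carbons. The reacting atoms are the same as well. C1, with the amino group, and C5, the other carbon on the ring oxygen, are joined as C1-C5 forms. C1-C2 drops to a single bond, C5-C7 drops to a single bond, and C2-C7 rises to a double bond. Written out, the hydrogen member runs as `C[c:2]1[c:1](N)o[cH:5][cH:7]1>>C[C:2]1=[CH:7][C@@H:5]2O[C@@:1]21N` and the hydroxy member as `C[c:2]1[c:1](N)o[cH:5][c:7]1O>>C[C:2]1=[C:7](O)[C@H:5]2O[C@:1]21N`.

One thing differs: the group on C7, hydrogen in one reaction and hydroxy in the other. That carbon holds two of the bonds that change, and it stands next to C5, one end of the new bond. What has to be known before anything is said of that group? Does it touch the barrier at all, and in which direction? What happens at the transition state, and on which atoms does a difference appear?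

Every energy needs its terms: barriers are counted from the minimum at the reactant end of the path; unless something else is named they are given in electronic energy, in the gas phase, at ωB97M-V/def2-TZVP//B3LYP-D3(BJ)/def2-SVP. With those terms fixed, the calculation finds that from the hydrogen member to the hydroxy member the barrier in electronic energy above the minimum at the reactant end of the path at ωB97M-V/def2-TZVP//B3LYP-D3(BJ)/def2-SVP in the gas phase goes down by 13.3 kcal/mol, from 88.3 kcal/mol to 75.0 kcal/mol.

That gives the size of the effect and leaves open where it shows up. The saddle points have to be inspected, and the terms for that belong here: by bond order is meant the Wiberg bond order in the IAO basis, by charge the IAO charge, at B3LYP-D3(BJ)/def2-SVP. The new bond is the one to ask about, with its C5 end beside the changed group. How long is C1-C5 at each saddle point? C1-C5 at the transition state of the hydroxy member, 1.82 Å, is shorter than that bond at the transition state of the hydrogen member, 1.86 Å. Where on the path does each transition state stand? The transition state of the hydrogen member is early, and the transition state of the hydroxy member is central. Where does each step end? The calculation has it that the reaction energy in electronic energy between the minima at the two ends of the path at ωB97M-V/def2-TZVP//B3LYP-D3(BJ)/def2-SVP in the gas phase for the hydrogen member, 62.6 kcal/mol, is higher than that for the hydroxy member, 57.9 kcal/mol.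

Now the charges on the two ends of the new bond. C1 carries the amino group in both members. What charge does it hold? The charge on C1 at the transition state of the hydrogen member, 0.43 e, and that at the transition state of the hydroxy member, 0.42 e, are about the same. C5 is the atom beside the changed group. What charge does it hold? The charge on C5 at the transition state of the hydroxy member, -0.27 e, is more negative than that at the transition state of the hydrogen member, -0.22 e. Does the charge on C5 go along with the barrier here?

In this pair the lower barrier in electronic energy above the minimum at the reactant end of the path at ωB97M-V/def2-TZVP//B3LYP-D3(BJ)/def2-SVP in the gas phase goes with the more negative charge on C5 at the transition state.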